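In `C[NH:9][CH:1]=O.N/[N:7]=[CH:3]\N>>C[NH:9][N:7](N)[C@@H:3](N)[CH:1]=O` the bonds to be made are C1-C3 and N9-N7, the bond to be broken is N9-C1, and C3-N7 drops to a single bond. This step is classed by the bonds that change in it: a carbon-carbon bond forms, a nitrogen-nitrogen bond forms, a carbon-nitrogen bond breaks and a carbon-nitrogen double bond becomes a single bond; the other members are steps that start from two molecules, taken from a public data set and computed anew, that share this pattern. The class takes in which changing bonds share an atom and leaves out all else in a structure; in size the members go up to 10 non-hydrogen atoms.

What are the two molecules? `C[NH:9][CH:1]=O` is a formamide with a methyl group on its nitrogen, N9, which also carries one hydrogen. Its formyl carbon, C1, carries a hydrogen and the doubly bound oxygen. `N/[CH:3]=[N:7]\N` is an open chain: C3 carries an amino group and a hydrogen and is doubly bound to N7, and N7 carries an amino group of its own.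

How do the reacting atoms meet? Each molecule brings one bonded pair: N9 and C1 from the formamide, C3 and N7 from its partner. At the saddle point these reacting atoms form a ring of four atoms, running C1, C3, N7, N9.

What is new in the product? In `C[NH:9][N:7](N)[C@@H:3](N)[CH:1]=O` the formyl group of C1 now sits on C3, which also bears a hydrogen, an amino group and N7, and is a stereocentre as drawn. N7 now bears three groups: its amino group, C3 and N9. N9 now bears the methyl group, a hydrogen and N7.

Gas phase, electronic energies, barriers from the separated molecules; the geometries come from B3LYP-D3(BJ)/def2-SVP.

From B3LYP-D3(BJ)/def2-SVP to ωB97M-V/def2-TZVP this step's barrier goes from 51.8 kcal/mol to 59.6 kcal/mol: by +7.8 kcal/mol. Among the 44 steps of its class computed alike the median move is +6.7 kcal/mol; between +4.8 kcal/mol and +9.7 kcal/mol lie eight of ten: this step lies inside that span. The barrier at ωB97M-V/def2-TZVP of a next step computed alike is estimated by its barrier at B3LYP-D3(BJ)/def2-SVP with the class's median added, give or take 3.0 kcal/mol: of the steps counted, eight of ten or more bear that out. If nothing is added, this step's barrier at B3LYP-D3(BJ)/def2-SVP is 7.8 kcal/mol off the one at ωB97M-V/def2-TZVP; the sum with the median, 58.5 kcal/mol, is 1.1 kcal/mol off, within the allowance. This step is itself among the 44 steps counted.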